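Let us start with what sits where in `Clc1ccccc1[C:9]#[N+:3][O-:5].C[C:7]#[C:2]Br>>C[c:7]1[o:5][n:3][c:9](-c2ccccc2Cl)[c:2]1Br`. On the left, C9 carries the ortho-chlorophenyl ring and is joined to N3. N3 in turn carries O5, and as drawn the positive formal charge stands on N3 and the negative one on O5. On the alkyne, C2 carries the bromine and C7 carries the methyl group.

As drawn, from left to right, this step is a 1,3-dipolar cycloaddition of a nitrile oxide to an alkyne.

Two bonds form, C9-C2 and O5-C7, and a ring of five atoms closes through C7, O5, N3, C9 and C2. The drawn product keeps the bromine on C2, the methyl group on C7 and the chlorophenyl ring on C9.

How high is the climb, and where does it end? We have a blind forecast to think with. The forecaster reasoned that the linear dipole and the linear alkyne must both bend toward the ring geometry, at a cost in distortion. It expected the chlorophenyl ring on C9 and the bromine on C2 to get in each other's way near the forming bond, and that should push the barrier up. The methyl group on C7 was expected to slow the oxygen attack slightly. For the end of the path, one would expect a strongly exothermic step, with two pi bonds traded for two sigma bonds in a new heteroaromatic ring. Lost conjugation between the aryl ring and the dipole should give a little of that back.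

Now we need a number. Here the level is ωB97M-V/def2-TZVP//B3LYP-D3(BJ)/def2-SVP in the gas phase, energies are told in electronic energy and a barrier is measured from the separated molecules, save where something else is named. For the saddle point of this step, the calculation gives a 15.0 kcal/mol barrier above the separated molecules, in electronic energy at ωB97M-V/def2-TZVP//B3LYP-D3(BJ)/def2-SVP in the gas phase. The blind forecast of 14.0 kcal/mol for the barrier in electronic energy above the separated molecules at ωB97M-V/def2-TZVP//B3LYP-D3(BJ)/def2-SVP in the gas phase was 1.0 kcal/mol too low, which counts as a hit.

What happens on the same structures at other levels? On the geometries optimised at B3LYP-D3(BJ)/def2-SVP, the saddle point's and those of the minima on both sides, the barrier in electronic energy above the separated molecules in the gas phase comes to 11.2 kcal/mol at B3LYP-D3(BJ)/def2-SVP, 12.2 kcal/mol at PBE0-D3(BJ)/def2-SVP, 18.6 kcal/mol at ωB97X-D/def2-TZVP and 15.0 kcal/mol at ωB97M-V/def2-TZVP. We draw an arrow between two of those entries, and going from B3LYP-D3(BJ)/def2-SVP to ωB97X-D/def2-TZVP//B3LYP-D3(BJ)/def2-SVP, in electronic energy in the gas phase, raises the barrier, counted from the separated molecules, by 7.4 kcal/mol.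

Next we surround the molecules with a continuum solvent. The barrier, counted from the separated molecules, rises by 1.5 kcal/mol on the way from the gas phase into a conductor-like polarizable continuum model of acetonitrile, at B3LYP-D3(BJ)/def2-SVP, in electronic energy. The barrier, counted from the separated molecules, rises by 1.6 kcal/mol on the way from the gas phase into the SMD (solvation model based on density) continuum model of acetonitrile, at B3LYP-D3(BJ)/def2-SVP, in electronic energy. The second solvent goes on the board in the same way. The barrier, counted from the separated molecules, moves by 0.8 kcal/mol on the way from the gas phase into a conductor-like polarizable continuum model of toluene, at B3LYP-D3(BJ)/def2-SVP, in electronic energy: the two values count as about the same. The barrier, counted from the separated molecules, rises by 1.7 kcal/mol on the way from the gas phase into the SMD (solvation model based on density) continuum model of toluene, at B3LYP-D3(BJ)/def2-SVP, in electronic energy.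

That leaves where the step leads. The path ends with a reaction energy that comes to -80.9 kcal/mol between the minima at the two ends of the path, in electronic energy at ωB97M-V/def2-TZVP//B3LYP-D3(BJ)/def2-SVP in the gas phase. We also record a reaction energy that comes to -73.1 kcal/mol between the minima at the two ends of the path, in electronic energy at B3LYP-D3(BJ)/def2-SVP in the gas phase. We then write a reaction energy that comes to -87.2 kcal/mol between the separate, relaxed molecules of the two sides, in electronic energy at ωB97M-V/def2-TZVP//B3LYP-D3(BJ)/def2-SVP in the gas phase. The blind forecast of -70.0 kcal/mol for the reaction energy in electronic energy between the separate, relaxed molecules of the two sides at ωB97M-V/def2-TZVP//B3LYP-D3(BJ)/def2-SVP in the gas phase was 17.2 kcal/mol too high.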